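`CC(C)(C)[C:4]([CH:7]=[CH2:1])=[CH2:9].N#C[C:3]#[CH:8]>>CC(C)(C)[C:4]1=[CH:7][CH2:1][C:3](C#N)=[CH:8][CH2:9]1`

`CC(=O)O[C:4]([CH:7]=[CH2:1])=[CH2:9].N#C[C:3]#[CH:8]>>CC(=O)O[C:4]1=[CH:7][CH2:1][C:3](C#N)=[CH:8][CH2:9]1`

One class holds both reactions shown: taken from left to right as drawn, either one is a Diels-Alder reaction with an alkyne as the dienophile.

One group is exchanged between the two reactions: the tert-butyl member carries a tert-butyl group on C4 of the diene, and the acetoxy member carries an acetoxy group on that same carbon, bound through oxygen. On the left-hand side of each reaction stand two molecules. One is a diene, with C9 doubly bonded to C4, C4 singly bonded to C7, and C7 doubly bonded to C1. The other is an alkyne, with C3 triply bonded to C8 and a cyano group on C3. On the right-hand side stands one molecule, a six-membered ring running C4, C7, C1, C3, C8, C9. Both reactions change the same bonds. C1-C3 and C9-C8 are new bonds. C1-C7 and C4-C9 each drop to a single bond. C7-C4 rises to a double bond. C3-C8, triple on the left, is double on the right. The exchanged group sits on C4 on both sides, directly on an atom whose bonds change: on the left on an inner carbon of the diene, on the right on a ring carbon of the C7-C4 double bond. C4 is joined to C9, one end of the new bond C9-C8.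

Structures are not part of the comparison: reactants and products are those optimised at B3LYP-D3(BJ)/def2-SVP for both levels; lower means further towards the negative; at 1.0 kcal/mol or less apart, two reaction energies are too close to call; the four reaction energies are electronic energies, computed for the gas phase; a reaction energy is, for both members, the difference between the separate, relaxed molecules of the two sides, left-hand side subtracted from right-hand side.

At B3LYP/def2-SVP the tert-butyl member shows a reaction energy of -65.7 kcal/mol, the acetoxy member one of -63.1 kcal/mol, so that the tert-butyl member lies 2.6 kcal/mol lower.

At B3LYP-D3(BJ)/def2-SVP, -71.7 kcal/mol is computed as the reaction energy of the tert-butyl member, -69.1 kcal/mol as that of the acetoxy member; the difference comes to 2.6 kcal/mol, and the lower value belongs to the tert-butyl member.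

The difference, the acetoxy member's reaction energy less the tert-butyl member's, is what a formal exchange would cost or give: the acetoxy member's reaction forwards together with the tert-butyl member's backwards.

Putting B3LYP-D3(BJ)/def2-SVP in place of B3LYP/def2-SVP shifts the tert-butyl member's reaction energy by -6.0 kcal/mol and the acetoxy member's by -6.0 kcal/mol; the difference is +2.6 kcal/mol both times: unchanged to the tenth.

In this class, where 112 pairs of 157 reactions are counted, by size, reaction energies shift by 9.1 kcal/mol in the median and differences change by 0.3 kcal/mol; eight in ten differences change by no more than 0.8 kcal/mol; 89 pairs can be ranked at B3LYP/def2-SVP, and at B3LYP-D3(BJ)/def2-SVP the ranking is unchanged in 87, reversed in none and lost, as too close, in 2; this pair is one of the pairs counted for the class.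

On a further pair from this class, the difference at B3LYP/def2-SVP is kept as the estimate at B3LYP-D3(BJ)/def2-SVP, with 0.8 kcal/mol either way covering eight cases out of ten; the ranking is kept in 87 of 89 ranked pairs; a difference changes by 0.3 kcal/mol in the median, a reaction energy on its own shifts by 9.1 kcal/mol: at least twice as much; the 0.8 kcal/mol reflects how the differences scatter, not how accurate either level is.

In this pair the difference is the same to the tenth at both settings, within the rule's 0.8 kcal/mol; the tert-butyl member stays the lower member, at B3LYP/def2-SVP and at B3LYP-D3(BJ)/def2-SVP.

How often such an estimate holds was counted on some computed cases of the class; for further cases it may hold less often.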